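In `C1CC1[N+:9](=[CH2:3])[O-:6].C[C:7]#[C:2]C=O>>C[C:7]1=[C:2](C=O)[O:6][N:9](C2CC2)[CH2:3]1`, the nitrogen N9 of the nitrone carries a cyclopropyl group, and its other two neighbours are the unsubstituted methylene carbon C3 and the oxygen O6. On the alkyne, C7 bears a methyl group and C2 bears a formyl group, and neither alkyne carbon has a hydrogen. The nitrone is drawn with a formal positive charge on N9, which has a double bond to C3, and a formal negative charge on O6, which has a single bond to N9. The alkyne is an aldehyde whose carbonyl carbon stands directly on C2, one end of the triple bond C7-C2. Two bonds form between the molecules: C3-C7 joins the methylene carbon to the methyl-bearing alkyne carbon, and O6-C2 joins the oxygen to the formyl-bearing alkyne carbon. In the same step, C3-N9 drops to a single bond and C7-C2 goes from a triple to a double bond. The product has a new five-membered ring, and N9 and O6 no longer bear formal charges. A card (the numbers of one class's reactions, counted together) of this reaction's class rests on 57 reactions that we have computed ourselves; each is, as drawn, a 1,3-dipolar cycloaddition of a nitrone to an alkyne; without exception they pair a nitrone with a disubstituted alkyne. Energies are electronic energies at ωB97M-V/def2-TZVP//B3LYP-D3(BJ)/def2-SVP in the gas phase; a barrier counts from the separated molecules. The card's barriers have a median of 12.0 kcal/mol; eight of ten lie between 6.5 kcal/mol and 14.5 kcal/mol. On its own members, one left out at a time, the card's estimate errs by 2.3 kcal/mol on the mean and stays within two kcal/mol for 61% of them. The estimate for this reaction is 12.0 kcal/mol: the median of the members beside it. The barrier that the calculation finds for this reaction is 11.1 kcal/mol. This reaction's barrier falls inside the span of eight of ten of the card's barriers. The estimate is 0.9 kcal/mol too high; this miss is smaller than the card's mean error, 2.3 kcal/mol. At the saddle point, C3-C7 measures 2.07 Å to 2.28 Å in eight of ten of the card's reactions, 2.20 Å by the card's estimate and 1.98 Å in the calculation; O6-C2 measures 2.02 Å to 2.32 Å in eight of ten of the card's reactions, 2.12 Å by the card's estimate and 2.44 Å in the calculation.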